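`C=[CH:5][NH:6][C:7](C)(C)[NH2:4]`

Note to self, start with the drawing: C7 carries two methyl groups and two nitrogens, N4 and N6, in the reactant: `C=[CH:5][NH:6][C:7](C)(C)[NH2:4]>>C[C:7](C)=[NH:6].C=[CH:5][NH2:4]`. In this step, as in every member of its class, a carbon-nitrogen bond forms, two carbon-nitrogen bonds break and a carbon-nitrogen single bond becomes a double bond; the members are steps that start from one molecule, all from a public data set and recomputed here. Membership goes by the changing bonds and by which of them share an atom, not by what else the molecule bears; the largest member has 10 non-hydrogen atoms.

The reactant is one open-chain molecule, and its centre is C7, a carbon that bears no hydrogen. N4 is a terminal amino group, bound to C7 and to two hydrogens. N6 bears one hydrogen and bridges C7 and C5. C5 is the inner carbon of a vinyl group: it bears one hydrogen and a double bond to the methylene end. Beyond hydrogen, the only groups on the reacting atoms are the two methyl groups on C7 and the methylene end on C5. Now the changes, by label. N4-C5 is the new bond. N6-C5 breaks, and C7-N4 breaks too; both are single bonds as drawn. C7-N6 rises to a double bond. At the saddle point, N4, C5, N6 and C7 form a ring of four atoms. Two molecules result: vinylamine, where C5 now bears N4, and acetone imine, where N6 is bound to C7 alone, by a double bond.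

Counted from the minimum at the reactant end of the path: electronic energies, gas phase, geometries from B3LYP-D3(BJ)/def2-SVP throughout. This step's barrier reads 70.4 kcal/mol at M06-2X/def2-TZVP and 69.4 kcal/mol at ωB97M-V/def2-TZVP, a move by -1.0 kcal/mol. That move has a median of -1.2 kcal/mol in its class (162 steps computed alike) and runs from -1.9 kcal/mol to -0.5 kcal/mol in eight of ten: this step lies inside that span. In eight of ten or more of these steps the class's median, added to the barrier at M06-2X/def2-TZVP, gave the barrier at ωB97M-V/def2-TZVP to within 0.7 kcal/mol: on a next step of the class computed alike allow for that much. This step itself: 70.4 kcal/mol at M06-2X/def2-TZVP against 69.4 kcal/mol at ωB97M-V/def2-TZVP, 1.0 kcal/mol apart; with the median added 69.2 kcal/mol, 0.2 kcal/mol apart: within the allowance. This step is itself among the 162 steps counted.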